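`C[C@H:4]1[CH:9]=[C:7](c2cc(F)cc(F)c2)[CH2:2][C:1]1=[O:5]>>C/[CH:4]=[CH:9]/[C:7](c1cc(F)cc(F)c1)=[CH2:2].[C-:1]#[O+:5]`

`C[C@H:4]1[CH:9]=[C:7](C=O)[CH2:2][C:1]1=[O:5]>>C/[CH:4]=[CH:9]/[C:7](C=O)=[CH2:2].[C-:1]#[O+:5]`

The two reactions shown share their class: either one, taken from left to right as drawn, is a cheletropic loss of carbon monoxide from a cyclic ketone to a diene.

The 3,5-difluorophenyl member and the formyl member have the same kind of ring on the left-hand side: a five-membered ketone built from C1, C2, C7, C9 and C4. C1 is the carbonyl carbon and carries O5, C2 is a methylene carbon, C4 bears a methyl group and one hydrogen, and C9 and C7 are joined by a double bond. The right-hand side of each member has two molecules: carbon monoxide, made up of C1 and O5, and an open-chain diene with the carbon chain C4, C9, C7, C2. The methyl group stands at one end of that chain and a methylene carbon, C2, at the other.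

The bonds C4-C1 and C2-C1 break, and the ring is gone. C4-C9 and C7-C2 rise to double bonds, and C9-C7 drops to a single bond. C1-O5 is a double bond on the left-hand side and the triple bond of carbon monoxide on the right-hand side.

The one group that is changed stands on C7: a benzene ring with two fluorines in the 3,5-difluorophenyl member, an aldehyde group in the formyl member. On the left-hand side, it sits on a ring carbon whose own bonds to C9 and C2 change, and C2 is bonded to C1. On the right-hand side, it sits on the same carbon, now an inner carbon of the diene, between C9 and C2.

For both members the reaction energy is taken between the separate, relaxed molecules of the two sides, right-hand side less left-hand side; lower means more negative or less positive, and a lower member is named only where the two differ by more than 1.0 kcal/mol; only the level changes; the reaction energies stay electronic and in the gas phase; reactants and products keep the structures optimised at B3LYP-D3(BJ)/def2-SVP, at whichever level their energy is computed.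

Taken at B3LYP-D3(BJ)/def2-SVP, the reaction energy is 30.2 kcal/mol in the 3,5-difluorophenyl member's case and 28.5 kcal/mol in the formyl member's; the two differ by 1.7 kcal/mol, with the formyl member the lower.

At ωB97M-V/def2-TZVP the reaction energy of the 3,5-difluorophenyl member is 24.7 kcal/mol and that of the formyl member 24.5 kcal/mol; with a difference of 0.2 kcal/mol no lower member is named.

Subtracting the 3,5-difluorophenyl member's reaction energy from the formyl member's gives the energy of a formal exchange: the formyl member's reaction forwards, the 3,5-difluorophenyl member's backwards.

Putting ωB97M-V/def2-TZVP in place of B3LYP-D3(BJ)/def2-SVP shifts the 3,5-difluorophenyl member's reaction energy by -5.5 kcal/mol and the formyl member's by -4.0 kcal/mol; with its sign, the difference is -1.7 kcal/mol before and -0.2 kcal/mol after the change, 1.5 kcal/mol apart.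

For this class the count runs over 320 pairs, which draw on 264 reactions: one reaction energy shifts by 4.5 kcal/mol and a pair's difference by 0.5 kcal/mol (median sizes); in eight pairs out of ten the difference changes by 1.1 kcal/mol at most; of 192 pairs with a lower member at B3LYP-D3(BJ)/def2-SVP, that member is still the lower at ωB97M-V/def2-TZVP in 148, the other one in none, and the call is too close in 44; that count includes this pair.

For a pair of the class that was not counted, the difference at B3LYP-D3(BJ)/def2-SVP serves as the estimate at ωB97M-V/def2-TZVP, to within 1.1 kcal/mol eight times out of ten; the ranking is kept in 148 of 192 ranked pairs; single reaction energies are shifted at least twice as much, 4.5 kcal/mol against 0.5 kcal/mol in the median; the accuracy of either level is not what these counts test.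

In this pair the difference changes by 1.5 kcal/mol, outside the rule's 1.1 kcal/mol; the ranking that can be given at B3LYP-D3(BJ)/def2-SVP, with the formyl member lower, is too close to call at ωB97M-V/def2-TZVP.

How often such an estimate holds was counted on some computed cases of the class; for further cases it may hold less often.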